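`C[C:2](C)=[NH:6].C[C:9](=O)[NH2:8]`

Two methyl groups sit on C2 of acetone imine, `C[C:2](C)=[NH:6]`, and one hydrogen sits on N6. A methyl group and a carbonyl oxygen sit on C9 of acetamide, `C[C:9](=O)[NH2:8]`, and two hydrogens sit on N8. The step as drawn is `C[C:2](C)=[NH:6].C[C:9](=O)[NH2:8]>>C[C:9](=O)[NH:6][C:2](C)(C)[NH2:8]`. The class of this step gathers steps that start from two molecules, drawn from a public data set and recomputed at one level, in each of which, as here, two carbon-nitrogen bonds form, a carbon-nitrogen bond breaks and a carbon-nitrogen double bond becomes a single bond. Of a structure only the changing bonds, and which of them have an atom in common, decide on membership; 10 non-hydrogen atoms is the largest member's size. Four atoms take part in the bond changes: C2 and N6 from the imine, C9 and N8 from the amide. In the imine C2 and N6 are joined by the double bond, and in the amide C9 and N8 are joined by a single bond. N8 is the atom that changes partner: C9-N8 breaks and C2-N8 forms. N6 becomes attached to the amide carbon as N6-C9 forms, and C2-N6 drops to a single bond. At the saddle point the reacting atoms form a ring of four atoms, in the ring sequence C2, N6, C9, N8. The product, with its new bonds C2-N8 and N6-C9, has C2 bearing two nitrogens beside its two methyl groups, N8 as an amino group on that carbon, and N6 as the amide nitrogen, bearing C2, the carbonyl carbon C9 and one hydrogen. The two barriers are taken from the separated molecules; one level serves throughout, B3LYP-D3(BJ)/def2-SVP, for geometries and harmonic frequencies too; free energies are for ideal gases at 1 atm each, 298.15 K; in this class two molecules meet at the saddle point. To reach a free energy of activation the electronic barrier is corrected for zero-point energy, for thermal enthalpy and, through minus the temperature times its change, for entropy. A correction of +15.8 kcal/mol leads from this step's barrier of 42.7 kcal/mol in electronic energy to 58.5 kcal/mol in free energy. At the saddle point the two partners travel and tumble as one body; the free motion that is lost shows in the entropy term, +15.5 kcal/mol by itself. In the 102 steps counted for this class the median correction is +13.9 kcal/mol, four in five from +12.0 kcal/mol to +15.1 kcal/mol; this step's correction lies over that range. For a further step of the class: its electronic barrier plus 13.9 kcal/mol, margin 1.9 kcal/mol: enough in at least four of five counted steps. Tried on this step: 42.7 kcal/mol and 13.9 kcal/mol add up to 56.6 kcal/mol; the calculation gives 58.5 kcal/mol: 1.9 kcal/mol off, inside the margin; the margin is the greater distance from the median to an end of the range, so a step past the end nearer the median may still fall inside it.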